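`CC[N+:5](=[CH2:6])[O-:8].CCC(=O)/[CH:7]=[CH:3]\C`

Two bonds have to be made here, C6-C3 and O8-C7, in `CC[N+:5](=[CH2:6])[O-:8].CCC(=O)/[CH:7]=[CH:3]\C>>CCC(=O)[C@H:7]1[O:8][N:5](CC)[CH2:6][C@H:3]1C`. As a bench chemist I look for what gets broken as well, and on the drawing no atom loses a partner outright. C6-N5 drops to a single bond. C3-C7 drops to a single bond as well. N5 is joined to O8 on both sides of the arrow.

One partner is `[CH2:6]=[N+:5]([O-:8])CC`. Its N5 carries an ethyl group, O8 and the methylene carbon C6, with a formal plus charge on N5 and a formal minus charge on O8. The other partner is `C/[CH:3]=[CH:7]\C(=O)CC`, with its double bond between C3 and C7. C3 carries a methyl group and C7 carries the propanoyl group. The job is to join the two ends of the first partner to the two ends of that double bond: C6 goes to C3 and O8 goes to C7. Drawn out, the product is `CCC(=O)[C@H:7]1[O:8][N:5](CC)[CH2:6][C@H:3]1C`. Its ring has five atoms, reading round C7, O8, N5, C6 and C3, and both formal charges are gone.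

The step drawn here, read from left to right, is a 1,3-dipolar cycloaddition of a nitrone to an alkene.

The transition state on this path is endo, and s-cis at the carbonyl group on C7. Two things are open: where the transition state lies, and how the two new bonds share out the change.

For the numbers to come, the setting, unless another is named: electronic energy, B3LYP-D3(BJ)/def2-SVP, the gas phase, with a barrier measured from the complex of the two partners. The bond orders are of Wiberg's kind, in the IAO basis.

Take the two contacts that have to become bonds, C6-C3 and O8-C7. In the calculation, 26% into the stretch of the path in which the bonds change, the electronic energy at B3LYP-D3(BJ)/def2-SVP in the gas phase stands at 9.7 kcal/mol above the complex of the two partners; C6-C3 is 2.31 Å long (bond order 0.21), O8-C7 is 2.40 Å long (0.12).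

Where does the transition state lie along this path? 45% of the stretch of the path in which the bonds change lies before the transition state. Judged by how far the bond changes have come, the transition state is early. The climb up to it comes to a 13.3 kcal/mol barrier at B3LYP-D3(BJ)/def2-SVP in the gas phase, in electronic energy, above the complex of the two partners. Right beside it stands a 17.3 kcal/mol barrier at ωB97M-V/def2-TZVP//B3LYP-D3(BJ)/def2-SVP in the gas phase, in electronic energy, above the complex of the two partners.

Now the two new bonds: do C6-C3 and O8-C7 change together, or one after the other? Along the path O8-C7 lags behind C6-C3. Put in figures, C6-C3 reaches half of its change at 44% of the stretch of the path in which the bonds change, and O8-C7 reaches half of its change at 66% of that stretch. Along the path the bonds change in one stage.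

Look again at the contacts C6-C3 and O8-C7. 73% into the stretch of the path in which the bonds change, the electronic energy at B3LYP-D3(BJ)/def2-SVP in the gas phase stands at 4.6 kcal/mol above the complex of the two partners; C6-C3 is 1.63 Å long (bond order 0.87), O8-C7 is 1.96 Å long (0.56).

From the point at 73% of that stretch the energy has 19.1 kcal/mol yet to fall to the minimum at the product end of the path. The net result is a -14.5 kcal/mol reaction energy at B3LYP-D3(BJ)/def2-SVP in the gas phase, in electronic energy, between the minima at the two ends of the path.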